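The question is what barriers the four paths show that join the diene `C[C:7]([CH:9]=[CH2:8])=[CH2:6]` to the aldehyde `COC(=O)C[CH:1]=[O:2]`, and how these barriers stand to each other.

As drawn, the diene carries its one methyl group on C7. C7 is bonded to the methylene end C6 and to C9, and C9 is bonded to the other methylene end C8. C6 is thus the end attached to the methyl-bearing carbon, and C8 is the end attached to C9, which carries a hydrogen. In the aldehyde, C1 bears a hydrogen, the double bond to O2 and a methylene group that leads to the methyl ester.

The fork lies in which diene end goes to which carbonyl atom. The para paths join C8 to C1 and C6 to O2, as in `C[C:7]([CH:9]=[CH2:8])=[CH2:6].COC(=O)C[CH:1]=[O:2]>>COC(=O)C[C@@H:1]1[CH2:8][CH:9]=[C:7](C)[CH2:6][O:2]1`. The meta paths join C6 to C1 and C8 to O2, as in `C[C:7]([CH:9]=[CH2:8])=[CH2:6].COC(=O)C[CH:1]=[O:2]>>COC(=O)C[C@H:1]1[CH2:6][C:7](C)=[CH:9][CH2:8][O:2]1`. Each of these pairings comes as an exo path and an endo path, and at each transition state the reacting atoms form a ring of six atoms. On every path two new bonds form, C1-O2, C6-C7 and C8-C9 drop to single bonds and C9-C7 rises to a double bond. The product ring has six members, with O2 in it and the new double bond between C7 and C9.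

The forecaster reasoned that the methyl group on C7 would push electron density into the diene and make C6 its most nucleophilic end. It reasoned that C1 would be the electrophilic end of the carbonyl. The forecaster expected that the best transition state would therefore join C6 to C1, with O2 closing onto C8 afterwards. The para paths should lie clearly above the meta paths, with the poorer end C8 on C1 and O2 on C6 beside the methyl group. The forecaster argued that the endo arrangement would let the ester chain lie over the diene and gain attraction from it. It expected endo to lie slightly below exo in each pair. The forecaster judged that the split between meta and para would be larger than the split between endo and exo.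

The setting, unless another is named: electronic energy, ωB97M-V/def2-TZVP//B3LYP-D3(BJ)/def2-SVP, the gas phase, with a barrier measured from the separated molecules. For the four paths, the blind forecast that the barriers would rise in the order the endo meta path, the exo meta path, the endo para path and the exo para path holds as far as the calculation tells them apart: in rising order of the barrier in electronic energy above the separated molecules at ωB97M-V/def2-TZVP//B3LYP-D3(BJ)/def2-SVP in the gas phase: the endo meta path, 22.6 kcal/mol, and the exo meta path, 23.3 kcal/mol, about the same; the endo para path, 24.7 kcal/mol, and the exo para path, 25.5 kcal/mol, about the same.

Within the meta pair, the barrier in electronic energy above the separated molecules at ωB97M-V/def2-TZVP//B3LYP-D3(BJ)/def2-SVP in the gas phase of the endo meta path and that of the exo meta path lie 0.7 kcal/mol apart, which counts as about the same. The endo meta path and the exo meta path lie too close to name a winner. On the endo side, the barrier in electronic energy above the separated molecules at ωB97M-V/def2-TZVP//B3LYP-D3(BJ)/def2-SVP in the gas phase of the endo para path lies 2.1 kcal/mol above that of the endo meta path. Across the four paths the calculation finds a range of 2.9 kcal/mol between the lowest and the highest value of the barrier in electronic energy above the separated molecules at ωB97M-V/def2-TZVP//B3LYP-D3(BJ)/def2-SVP in the gas phase in the series.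

The transition states come next. The bond orders are of Wiberg's kind, in the IAO basis and the charges are IAO charges, at B3LYP-D3(BJ)/def2-SVP. The transition state is central in all four paths. On the meta side, C6-C1 has made 48% of its change in bond order at the transition state of the endo meta path, and C8-O2 has made 33% of its change in bond order. At the transition state of the endo meta path, C8-O2 is less advanced than C6-C1. In its exo partner, C6-C1 has made 49% of its change in bond order at the transition state of the exo meta path, and C8-O2 has made 32% of its change in bond order. C6-C1 is further along than C8-O2 at the transition state of the exo meta path.

Turning to the para side, where C8-C1 and C6-O2 are the new bonds, C8-C1 has made 47% of its change in bond order at the transition state of the exo para path, and C6-O2 has made 35% of its change in bond order. In its endo partner, C8-C1 has made 48% of its change in bond order at the transition state of the endo para path, and C6-O2 has made 36% of its change in bond order.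

The charges on the atoms of the carbon-carbon bond and on the carbonyl oxygen can be set side by side across the two pairings. The calculation has -0.31 e on C6 at the transition state of the endo meta path, 0.18 e on C1 and -0.45 e on O2. The para counterpart has -0.29 e on C8 at the transition state of the endo para path, 0.17 e on C1 and -0.45 e on O2.

On the product side, in rising order of the reaction energy in electronic energy between the separate, relaxed molecules of the two sides at ωB97M-V/def2-TZVP//B3LYP-D3(BJ)/def2-SVP in the gas phase: the endo para path, -29.0 kcal/mol, and the exo para path, -29.0 kcal/mol, and the endo meta path, -28.3 kcal/mol, and the exo meta path, -28.3 kcal/mol, about the same.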